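The question: how high is the barrier of the step `C[S@@:2](=[O:1])[C:5](C)(C)[CH2:8]CC(F)F>>C[S:2][OH:1].C[C:5](C)=[CH:8]CC(F)F`, and how does that number depend on the level of theory and the medium?

S2 carries a methyl group and a double bond to O1, and it is bonded to C5. C5 bears two methyl groups and is bonded to C8. C8 is a methylene carbon that holds H8 and a chain ending in a difluoromethyl group. On the right stand `C[S:2][OH:1]` and the alkene `C[C:5](C)=[CH:8]CC(F)F`. H8-O1 forms, H8-C8 breaks and C5-S2 breaks. C8-C5 rises to a double bond.

The step drawn here, read from left to right, is a sulfoxide syn elimination.

From these structures one would expect a weak breaking bond at C5. The forecaster reasoned that a tertiary carbon-sulfur bond would break readily. It expected the trisubstituted alkene developing at C5 to stabilize the transition state. The forecaster thought the distant fluorines would exert only a weak pull on H8. It expected that pull to help the hydrogen transfer a little. The methyl group on S2 should add no further activation. It concluded that the barrier would lie below that of a plain alkyl sulfoxide.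

The forecaster reasoned that a strong sulfur-oxygen double bond would be traded for a sulfur-oxygen single bond and an oxygen-hydrogen bond. It reasoned that a carbon-sulfur bond and a carbon-hydrogen bond would give way to a carbon-carbon pi bond. It expected the trisubstituted alkene to help the product side. It concluded that the products would lie close to the reactant on the uphill side.

For the energies, unless something else is named, barriers are counted from the reactant at its lowest located minimum and given in electronic energy, in the gas phase, at ωB97M-V/def2-TZVP//B3LYP-D3(BJ)/def2-SVP. The calculation finds a 33.7 kcal/mol barrier at ωB97M-V/def2-TZVP//B3LYP-D3(BJ)/def2-SVP in the gas phase, in electronic energy, above the reactant at its lowest located minimum. The blind forecast of 28.0 kcal/mol for the barrier in electronic energy above the reactant at its lowest located minimum at ωB97M-V/def2-TZVP//B3LYP-D3(BJ)/def2-SVP in the gas phase came out 5.7 kcal/mol too low.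

Now the level of theory. Staying with the same saddle point, one set of structures, the saddle point and the minima on both sides as optimised at B3LYP-D3(BJ)/def2-SVP, gives a barrier in electronic energy above the reactant at its lowest located minimum in the gas phase of 21.6 kcal/mol at B3LYP-D3(BJ)/def2-SVP, 28.3 kcal/mol at M06-2X/6-311+G(d,p), 28.3 kcal/mol at ωB97X-D/6-311+G(d,p), 33.0 kcal/mol at ωB97X-D/def2-TZVP and 33.7 kcal/mol at ωB97M-V/def2-TZVP. Counting from the level of the geometries, in electronic energy in the gas phase, the change from B3LYP-D3(BJ)/def2-SVP to M06-2X/6-311+G(d,p)//B3LYP-D3(BJ)/def2-SVP raises the barrier, counted from the reactant at its lowest located minimum, by 6.7 kcal/mol. Next, in electronic energy in the gas phase, the change from B3LYP-D3(BJ)/def2-SVP to ωB97X-D/6-311+G(d,p)//B3LYP-D3(BJ)/def2-SVP raises the barrier, counted from the reactant at its lowest located minimum, by 6.7 kcal/mol. Then, with the third of these levels, in electronic energy in the gas phase, the change from B3LYP-D3(BJ)/def2-SVP to ωB97X-D/def2-TZVP//B3LYP-D3(BJ)/def2-SVP raises the barrier, counted from the reactant at its lowest located minimum, by 11.4 kcal/mol.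

The last thing varied is the medium. The barrier, counted from the reactant at its lowest located minimum, rises by 2.1 kcal/mol on the way from the gas phase into a conductor-like polarizable continuum model of acetonitrile, at B3LYP-D3(BJ)/def2-SVP, in electronic energy. Next, the barrier, counted from the reactant at its lowest located minimum, rises by 1.3 kcal/mol on the way from the gas phase into the SMD (solvation model based on density) continuum model of acetonitrile, at B3LYP-D3(BJ)/def2-SVP, in electronic energy. The third case is this: the barrier, counted from the reactant at its lowest located minimum, rises by 1.1 kcal/mol on the way from the gas phase into a conductor-like polarizable continuum model of toluene, at B3LYP-D3(BJ)/def2-SVP, in electronic energy. Finally, the barrier, counted from the reactant at its lowest located minimum, moves by 0.3 kcal/mol on the way from the gas phase into the SMD (solvation model based on density) continuum model of toluene, at B3LYP-D3(BJ)/def2-SVP, in electronic energy: the two values count as about the same.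

That leaves where the step leads. The path ends with an 8.1 kcal/mol reaction energy at ωB97M-V/def2-TZVP//B3LYP-D3(BJ)/def2-SVP in the gas phase, in electronic energy, between the minima at the two ends of the path. The geometry's own level gives a -1.8 kcal/mol reaction energy at B3LYP-D3(BJ)/def2-SVP in the gas phase, in electronic energy, between the minima at the two ends of the path. The separated products come with a 16.3 kcal/mol reaction energy at ωB97M-V/def2-TZVP//B3LYP-D3(BJ)/def2-SVP in the gas phase, in electronic energy, between the separate, relaxed molecules of the two sides. The blind forecast of 4.0 kcal/mol for the reaction energy in electronic energy between the separate, relaxed molecules of the two sides at ωB97M-V/def2-TZVP//B3LYP-D3(BJ)/def2-SVP in the gas phase came out 12.3 kcal/mol too low.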